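Take first only what the drawings show. In `C[N-:4][N+:9]#[C:5]C(F)(F)F` a methyl group sits on N4 and a trifluoromethyl group sits on C5, with N9 between the two; N4 carries the negative formal charge and N9 the positive one. In `CC(C)(C)C[C:1]#[CH:6]` C6 is the terminal alkyne carbon and carries a hydrogen, while C1 carries a methylene group, and that methylene group carries a tert-butyl group. The drawn product is `CC(C)(C)C[c:1]1[n:4](C)[n:9][c:5](C(F)(F)F)[cH:6]1`, and its ring holds five atoms: C1, N4, N9, C5 and C6. The methyl group stays on N4, the trifluoromethyl group stays on C5, the hydrogen stays on C6 and the methylene group stays on C1.

Two bonds form, C5-C6 and N4-C1. The carbon with the trifluoromethyl group thereby comes to stand beside the carbon with the hydrogen, and the nitrogen with the methyl group beside the carbon with the methylene group. C5-N9 and C6-C1 are drawn triple on the left of the arrow, and both stand in the new ring. N9-N4 is drawn single on the left and stands in that ring as well. The step drawn here, read from left to right, is a 1,3-dipolar cycloaddition of a nitrile imine to an alkyne.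

Energies and bond orders come from the calculation alone, and a sceptic asks for their terms. The level is B3LYP-D3(BJ)/def2-SVP in the gas phase and the energies are given in electronic energy, unless something else is named; a barrier is counted from the complex of the two partners. Bond orders are Wiberg bond orders in the IAO basis and charges are IAO charges.

How high is the barrier on the way to that ring? The computed climb comes out as a 12.0 kcal/mol barrier in electronic energy above the complex of the two partners at B3LYP-D3(BJ)/def2-SVP in the gas phase. Beside it stands a 13.3 kcal/mol barrier in electronic energy above the complex of the two partners at ωB97M-V/def2-TZVP//B3LYP-D3(BJ)/def2-SVP in the gas phase.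

Where on the path does the transition state lie? The transition state comes at 18% of the stretch of the path in which the bonds change. How far apart are C5 and C6, and N4 and C1, at that point? At 18% of the stretch of the path in which the bonds change the electronic energy at B3LYP-D3(BJ)/def2-SVP in the gas phase is 12.0 kcal/mol above the complex of the two partners, with C5-C6 at 2.27 Å (bond order 0.23), N4-C1 at 2.59 Å (0.14).

Do C5-C6 and N4-C1 change together, or one after the other? Along the path N4-C1 lags behind C5-C6. And at which point of the stretch is each of them half changed? C5-C6 is half changed at 40% of the stretch of the path in which the bonds change, and N4-C1 is half changed at 60% of that stretch. The path runs in one stage.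

What do C5 with C6 and N4 with C1 look like at the last point worth checking? At 99% of the stretch of the path in which the bonds change the electronic energy at B3LYP-D3(BJ)/def2-SVP in the gas phase is 78.4 kcal/mol below the complex of the two partners, with C5-C6 at 1.44 Å (bond order 1.26), N4-C1 at 1.48 Å (1.17). At 99% of that stretch the path is not yet at its end: the energy there lies 27.2 kcal/mol above the minimum at the product end of the path. The calculation gives a -105.6 kcal/mol reaction energy in electronic energy between the minima at the two ends of the path at B3LYP-D3(BJ)/def2-SVP in the gas phase.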